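In the two starting molecules, each reacting atom already has its own surroundings. In `C[C:2]#[N+:9][CH2-:4]`, C2 bears a methyl group and is joined to N9, which carries a formal positive charge. C4, also joined to N9, is a methylene end with a formal negative charge. In `C/[CH:1]=[CH:3]/C=O`, C1 and C3 are the two ends of a carbon-carbon double bond: C1 bears a methyl group and C3 bears the formyl group. The two molecules can meet in two orientations, and both give a five-membered ring built from the three-atom chain of the one and the two alkene carbons of the other.

In the path called formyl-bearing carbon at unsubstituted carbon, `C[C:2]#[N+:9][CH2-:4].C/[CH:1]=[CH:3]/C=O>>C[C:2]1=[N:9][CH2:4][C@@H:3](C=O)[C@@H:1]1C`, C2-C1 and C4-C3 form, and the formyl group comes to stand beside the methylene carbon C4. In the path called formyl-bearing carbon at substituted carbon, `C[C:2]#[N+:9][CH2-:4].C/[CH:1]=[CH:3]/C=O>>C[C:2]1=[N:9][CH2:4][C@@H:1](C)[C@@H:3]1C=O`, the pairing is reversed: C2-C3 and C4-C1 form, and the formyl group comes to stand beside the methyl-bearing C2. On either path, C1-C3 drops to a single bond and C2-N9 drops from a triple to a double bond. The products, `CC1=NC[C@@H](C=O)[C@@H]1C` and `CC1=NC[C@@H](C)[C@@H]1C=O`, carry the same groups on the same ring at different positions.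

The forecaster reasoned that this would be a cycloaddition of an electron-rich dipole with an electron-poor partner. It reasoned that the filled orbital of the dipole would meet the empty orbital of the aldehyde. The forecaster thought that C4 would be the nucleophilic end and that C2 would be the electrophilic end. It thought that the formyl group would draw electron density toward itself and would leave C1 as the natural site of attack. The forecaster inferred that C4 to C1 should be the leading bond and that C2 should close onto C3. It argued that the alternative would pair C4 with a carbon already rich in electrons and that this mismatch should cost energy. The methyl on C2 would stand next to the formyl group on one path and next to the methyl on C1 on the other, and the forecaster judged that this balance should leave the electronic preference in place. The forecaster expected that the formyl-bearing carbon at substituted carbon path would have the lower barrier.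

The level is ωB97M-V/def2-TZVP//B3LYP-D3(BJ)/def2-SVP in the gas phase and the energies are given in electronic energy, unless something else is named; a barrier is counted from the separated molecules. The blind forecast that the formyl-bearing carbon at substituted carbon path would have the lower barrier does not hold: the barrier in electronic energy above the separated molecules at ωB97M-V/def2-TZVP//B3LYP-D3(BJ)/def2-SVP in the gas phase on the formyl-bearing carbon at substituted carbon path, 1.4 kcal/mol, and that on the formyl-bearing carbon at unsubstituted carbon path, 1.7 kcal/mol, are about the same.

How far have the new bonds come at each saddle point? By bond order is meant the Wiberg bond order in the IAO basis, by charge the IAO charge, at B3LYP-D3(BJ)/def2-SVP. The two lengths can be read one path at a time. C2-C1 at the transition state of the formyl-bearing carbon at unsubstituted carbon path, 2.33 Å, is shorter than C4-C3, 2.71 Å. In the rival saddle point the four carbons are paired the other way round, and C4-C1 at the transition state of the formyl-bearing carbon at substituted carbon path, 2.48 Å, is shorter than C2-C3, 2.58 Å. On the position of these saddle points along the reaction, the transition state is early in both paths.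

Setting the two paths side by side, the barrier in electronic energy above the separated molecules at ωB97M-V/def2-TZVP//B3LYP-D3(BJ)/def2-SVP in the gas phase of the formyl-bearing carbon at unsubstituted carbon path and that of the formyl-bearing carbon at substituted carbon path lie 0.3 kcal/mol apart, which counts as about the same. For the comparison between them, the formyl-bearing carbon at substituted carbon path and the formyl-bearing carbon at unsubstituted carbon path lie too close to name a winner.

What can still be compared is the charge that each atom carries at the two saddle points. At the methyl-bearing carbon of the dipole, the charge on C2 at the transition state of the formyl-bearing carbon at substituted carbon path, 0.12 e, is more positive than that at the transition state of the formyl-bearing carbon at unsubstituted carbon path, 0.06 e. The methylene end gives the second comparison: the charge on C4 at the transition state of the formyl-bearing carbon at substituted carbon path, -0.30 e, is more negative than that at the transition state of the formyl-bearing carbon at unsubstituted carbon path, -0.23 e. The two carbons of the former double bond carry -0.09 e on C1 at the transition state of the formyl-bearing carbon at unsubstituted carbon path and -0.24 e on C3. On the rival path, the same two carbons carry -0.22 e on C3 at the transition state of the formyl-bearing carbon at substituted carbon path and -0.11 e on C1.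

The two ring products can be set against each other as well. The reaction energy in electronic energy between the separate, relaxed molecules of the two sides at ωB97M-V/def2-TZVP//B3LYP-D3(BJ)/def2-SVP in the gas phase on the formyl-bearing carbon at substituted carbon path, -73.1 kcal/mol, and that on the formyl-bearing carbon at unsubstituted carbon path, -73.9 kcal/mol, are about the same. One further pair of barriers comes from the method used for the geometries, and the reader can set it beside the pair given above. The barrier in electronic energy above the separated molecules at B3LYP-D3(BJ)/def2-SVP in the gas phase on the formyl-bearing carbon at substituted carbon path, -2.1 kcal/mol, and that on the formyl-bearing carbon at unsubstituted carbon path, -1.5 kcal/mol, are about the same.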